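The forecaster saw the drawn structures and the bonds that change, and saw no number of the calculation. The reaction as drawn is `c1cc(Cc2oc(cc(=O)[c:5]2[O-:3])C)ccc1C(F)(F)F.[CH2:1](C=C)[Br:8]>>C(=C)[CH2:1][O:3][c:5]1c(Cc2ccc(cc2)C(F)(F)F)oc(cc1=O)C.[Br-:8]`. The substrate is a six-membered ring holding one ring oxygen, a carbonyl group and a methyl group; O3 is bonded to ring atom C5 and bears the formal negative charge. Next to C5 stands the ring carbon that carries the benzyl group with its trifluoromethyl substituent. The allyl bromide carries Br8 on its methylene carbon C1, which is joined to the vinyl group. O3-C1 forms and C1-Br8 breaks. The step is a displacement of halide from an alkyl halide by an aryloxide.

The forecaster reasoned, mistakenly, that the charge on O3 was spread through the ring into the carbonyl oxygen; the carbonyl group is cross-conjugated, and the charge spreads instead onto the ring carbon that carries the benzyl group. It reasoned that O3 would have to draw charge back in order to bond, and that this would raise the barrier. The forecaster expected the ring oxygen and the benzyl group to reduce the reactivity of O3 further. The vinyl group next to C1 should stabilise the transition state through overlap of its pi system with the two changing bonds. Bromide should be a very good leaving group. The forecaster thought that bromide would be much less basic than the oxyanion, so the step should be clearly downhill. The forecaster argued that the two partners would gain electrostatic stabilisation on binding, so the barrier should not be as small as that drive might suggest. The forecaster concluded with a single value for the barrier. The transition state was expected to lie somewhat early to central for a downhill step. The forecaster expected C1-Br8 to be stretched there and O3-C1 to stay long.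

The origin of the energies and structures is OrbMol v2 (a neural network potential). For all that comes next, gas-phase free energy (low modes after Grimme, at 298 K and 1 atm) is meant, measured from the complex of the two partners, where nothing else is named. The calculation gives a barrier of 13.3 kcal/mol. The blind guess of 15.0 kcal/mol for the barrier lies 1.7 kcal/mol over the calculated value. The path was followed from a single starting conformer.

The geometry around C1 shows an angle O3-C1-Br8 of 166° at the saddle point. For the bonds, bond orders (Wiberg) and charges stem from GFN2-xTB. The bonding in this structure comprises a bond order of 0.28 for O3-C1 at the saddle point and a bond order of 0.49 for C1-Br8, with a bond order of 1.32 for C5-O3. The bond from C1 to bromine comes next, with a C1-Br8 length of 1.99 Å at the path's reactant end and C1-Br8 at 2.45 Å at the transition state. The forecast of 2.40 Å for C1-Br8 is 0.05 Å shorter than the calculated value. The oxygen side shows an O3-C1 distance of 2.07 Å in the transition structure and O3-C1 at 1.45 Å at the path's end. The blind guess of 2.02 Å for O3-C1 in the transition structure is 0.05 Å shorter than the calculated value. The potential stands in for ωB97M-V in def2-TZVPD.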